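`Oc1ccc(cc1Cl)[C@@]1(OC(=O)c2ccccc12)c1cc(c([c:4]c1)OC[CH:1]=[CH2:2])Cl`

The radical centre C4 is a ring carbon of a chlorinated aryl group. It stands next to the ring carbon that bears the allyl ether oxygen, and the chlorine sits on the far side of that carbon. C2 is the terminal methylene of the allyl group, while C1, its partner in the double bond, is joined to the methylene carbon on the ether oxygen. A lactone carbon bearing a second aryl group is attached elsewhere on the ring. The step as drawn is `Oc1ccc(cc1Cl)[C@@]1(OC(=O)c2ccccc12)c1cc(c([c:4]c1)OC[CH:1]=[CH2:2])Cl>>c1ccc2[C@](c3cc(Cl)c(O)cc3)(OC(=O)c2c1)c1c[c:4]2c(c(Cl)c1)OC[CH:1][CH2:2]2`. What happens here is an attack of an aryl radical on an allyl group that makes a six-membered ring. One bond forms, C2-C4, and C2-C1 becomes a single bond. In the product C1 carries the radical.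

The forecaster reasoned that a carbon-carbon sigma bond would be gained at the expense of an alkene pi bond. It reasoned that a very unstable aryl radical would become a much more stable alkyl radical, and it expected a long forming bond at the saddle point. The forecaster thought the demands of the ring would shorten that bond slightly. The forecaster judged that addition of an aryl radical to such a double bond would have a very small intrinsic barrier, and it argued that the short tether would add to it. The forecaster assumed that freezing the rotations of the allyl chain would add an entropic penalty to the free energy.

In the reactant, the double bond shows C2-C1 at 1.32 Å in the path's first minimum. The computed saddle point shows C2-C4 of length 2.32 Å in the transition state, beside C2-C1 at 1.34 Å at the transition state. The guess of 2.32 Å for C2-C4 was right to the printed digit. The product has C2-C4 of length 1.51 Å at the product end, beside a C2-C1 separation of 1.48 Å at the path's product end.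

Energies come next, and counting starts at the minimum on the reactant side, in gas-phase free energy (low modes treated after Grimme, 298 K, 1 atm). The structures and energies were computed with a neural network potential named OrbMol v2. The calculation gives this closure a barrier that comes to 7.7 kcal/mol. As to the height of the step, the blind guess of 8.5 kcal/mol for the barrier came out 0.8 kcal/mol too high. For the step as a whole there stands a reaction energy of -37.3 kcal/mol between the two end minima. A single starting conformer lies behind the barrier. The potential approximates ωB97M-V with def2-TZVPD.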